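Notes to self, from the drawing first: `CCOC(=O)[C:8]([S:4][CH2:2][CH:6]=[CH2:1])=[CH2:9]`. S4 is a sulfide sulfur with two carbon arms. One arm is the allyl chain: C2 is the methylene on sulfur, C6 stands in the middle, and C1 is the methylene end of the double bond to C6. The other arm starts at C8, which carries the ethyl ester group and is double-bonded to the methylene end C9. C1, C2, C6 and C9 carry only hydrogens besides their chain partners. The ester group on C8 is the one substituent on the reacting atoms.

The change as drawn: `CCOC(=O)[C:8]([S:4][CH2:2][CH:6]=[CH2:1])=[CH2:9]>>CCOC(=O)[C:8](=[S:4])[CH2:9][CH2:1][CH:6]=[CH2:2]`. C9-C1 forms and S4-C2 breaks. C8-S4 rises to a double bond, and C2-C6 rises to a double bond. C9-C8 drops to a single bond, and C6-C1 drops to a single bond. What comes out is `[CH2:2]=[CH:6][CH2:1][CH2:9][C:8](=[S:4])C(=O)OCC`: a thioketone next to the ester group, with the chain running on through C9 and C1 to C6 and ending at the methylene C2.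

The fork here has nothing to do with bonds: both paths make and break the same ones, from the same reactant to the same product. They go by two names, boat and chair. At the transition state the reacting atoms form a ring of six atoms, S4, C2, C6, C1, C9 and C8, and the names say how these lie: roughly as in the boat form of cyclohexane on one path, roughly as in its chair form on the other.

From the structures alone, what should separate the two shapes? The forecaster reasoned that the two partial bonds would be staggered in the chair. The forecaster argued that the boat would bring the central atoms of the two fragments into eclipse, and that the terminal hydrogens on C1 and C9 would be pushed toward each other. The forecaster assumed that this torsional penalty would be what separates the paths. The ester group on C8 was expected to lie outside the ring in both shapes, and it should not tell them apart. Sulfur was expected to lengthen the breaking bond compared with an oxygen analogue and to make the ring larger, which should shrink the penalty. The forecaster expected that the chair path would have the lower barrier. It reasoned that the gap would be smaller than in an all-carbon or oxygen case.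

Energies are given in electronic energy at ωB97M-V/def2-TZVP//B3LYP-D3(BJ)/def2-SVP in the gas phase, unless something else is named, and a barrier is counted from the reactant at its lowest located minimum.

Barrier order next. The blind forecast that the chair path would have the lower barrier holds: the barrier in electronic energy above the reactant at its lowest located minimum at ωB97M-V/def2-TZVP//B3LYP-D3(BJ)/def2-SVP in the gas phase on the chair path, 23.4 kcal/mol, is lower than that on the boat path, 31.9 kcal/mol. The size of the gap: the blind forecast of 3.5 kcal/mol for the gap by which the chair path would lie below the other, both barriers taken in electronic energy above the reactant at its lowest located minimum at ωB97M-V/def2-TZVP//B3LYP-D3(BJ)/def2-SVP in the gas phase, came out 5.0 kcal/mol too small. The barrier in electronic energy above the reactant at its lowest located minimum at ωB97M-V/def2-TZVP//B3LYP-D3(BJ)/def2-SVP in the gas phase of the chair path lies 8.5 kcal/mol below that of the boat path. As for the verdict on the fork, the chair path is favoured over the boat path, of the paths computed.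

Now the energy between the two ends of each path. The reaction energy in electronic energy between the separate, relaxed molecules of the two sides at ωB97M-V/def2-TZVP//B3LYP-D3(BJ)/def2-SVP in the gas phase on the boat path, -0.2 kcal/mol, and that on the chair path, -0.2 kcal/mol, are about the same.

Where do the two transition states differ, then? Definitions for what comes next: bond orders are Wiberg bond orders in the IAO basis and charges are IAO charges, at B3LYP-D3(BJ)/def2-SVP. Position along the path: the transition state is central in both paths. The two paths are about the same in the mean share of their change in bond order that the two forming and breaking bonds have made, the charge on C9, the charge on C2 and the charge on C1, all at the transition state.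

The paths part on two counts. One is synchronicity: the synchronicity at the boat transition state, 0.85, is smaller than that at the chair transition state, 0.96. The other is the sulfur, S4, which loses its bond to C2 in the same step and gains double-bond character toward C8. The charge on S4 at the chair transition state, 0.03 e, is more positive than that at the boat transition state, -0.01 e.

Last comes a second pair of barriers: the barrier in electronic energy above the reactant at its lowest located minimum at B3LYP-D3(BJ)/def2-SVP in the gas phase on the chair path, 18.3 kcal/mol, is lower than that on the boat path, 24.9 kcal/mol.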